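`C[N-:2][N+:5]#[C:4]C(F)(F)F.C[C:7](CC(F)F)=[O:9]`

The question is how high the barrier of the step below is, and which choices the quoted number depends on.

The ring in which the bonds change has five atoms, N2, N5, C4, O9 and C7, in the reaction `C[N-:2][N+:5]#[C:4]C(F)(F)F.C[C:7](CC(F)F)=[O:9]>>C[N:2]1[N:5]=[C:4](C(F)(F)F)[O:9][C@@:7]1(C)CC(F)F`. The step drawn here, read from left to right, is a 1,3-dipolar cycloaddition of a nitrile imine to a carbonyl group. In the drawing, N2 carries a methyl group and a formal negative charge, and N5 carries a formal positive charge. N5 is triple-bonded to C4, which bears the trifluoromethyl group. In the other partner, C7 is double-bonded to O9 and carries a methyl group and a difluoroethyl chain. Two bonds form, C4-O9 and N2-C7. O9-C7 drops to a single bond, and C4-N5 stands as a double bond in the product. How high does the saddle point of this ring closure lie? How far does that figure move from one kind of energy to the next? From which zero is it counted? Where does the step end?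

Unless the sentence names something else, read every energy as electronic energy at ωB97M-V/def2-TZVP on geometries from B3LYP-D3(BJ)/def2-SVP in the gas phase and every barrier as measured from the separated molecules. On this convention, the step has a barrier that comes to 7.4 kcal/mol in electronic energy above the separated molecules at ωB97M-V/def2-TZVP//B3LYP-D3(BJ)/def2-SVP in the gas phase.

Now the kinds of energy, one at a time. The zero-point term gives the step a barrier that comes to 8.6 kcal/mol in electronic energy with zero-point energy above the separated molecules at ωB97M-V/def2-TZVP//B3LYP-D3(BJ)/def2-SVP in the gas phase. Enthalpy gives it a barrier that comes to 8.0 kcal/mol in enthalpy above the separated molecules at ωB97M-V/def2-TZVP//B3LYP-D3(BJ)/def2-SVP in the gas phase. The harmonic free energy gives it a barrier that comes to 23.8 kcal/mol in free energy (harmonic, 1 atm) above the separated molecules at ωB97M-V/def2-TZVP//B3LYP-D3(BJ)/def2-SVP in the gas phase. The treatment of low modes turns this into a barrier that comes to 23.6 kcal/mol in free energy (low modes after Grimme, 1 atm) above the separated molecules at ωB97M-V/def2-TZVP//B3LYP-D3(BJ)/def2-SVP in the gas phase. The standard state of a free energy names the reference at which each species is counted, and for dissolved species that reference is a fixed concentration in place of a fixed gas pressure. With that reference, the harmonic treatment gives a barrier that comes to 21.9 kcal/mol in free energy (harmonic, 1 M) above the separated molecules at ωB97M-V/def2-TZVP//B3LYP-D3(BJ)/def2-SVP in the gas phase. The low-mode treatment gives a barrier that comes to 21.7 kcal/mol in free energy (low modes after Grimme, 1 M) above the separated molecules at ωB97M-V/def2-TZVP//B3LYP-D3(BJ)/def2-SVP in the gas phase.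

So far, every figure has had the separated molecules as its zero. The two partners also form a complex, and this minimum at the reactant end of the path offers a second zero. Counted from it, the step has a barrier that comes to 12.4 kcal/mol in electronic energy above the complex of the two partners at ωB97M-V/def2-TZVP//B3LYP-D3(BJ)/def2-SVP in the gas phase. The harmonic free energy with the concentration reference gives a barrier that comes to 16.3 kcal/mol in free energy (harmonic, 1 M) above the complex of the two partners at ωB97M-V/def2-TZVP//B3LYP-D3(BJ)/def2-SVP in the gas phase. How far apart do the two zeros lie? Counted from the complex of the two partners the barrier in electronic energy at B3LYP-D3(BJ)/def2-SVP in the gas phase is 8.1 kcal/mol higher than counted from the separated molecules. The depth of the complex is no sharp number here: in a double-zeta basis close partners borrow each other's basis functions, and that lowers both the complex and the transition state by a few kcal/mol against the separated molecules.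

The step ends at the closed five-membered ring of `CN1N=C(C(F)(F)F)O[C@@]1(C)CC(F)F`. The path has a reaction energy of -43.6 kcal/mol in electronic energy between the minima at the two ends of the path at B3LYP-D3(BJ)/def2-SVP in the gas phase. The step has a reaction energy of -50.1 kcal/mol in electronic energy between the minima at the two ends of the path at ωB97M-V/def2-TZVP//B3LYP-D3(BJ)/def2-SVP in the gas phase.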